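The question is which bonds change in the step `Brc1ccc([C:9]#[N+:1][CH2-:6])cc1.Fc1cc(F)cc([C:8]#[N:7])c1>>Fc1cc(F)cc([C:8]2=[N:7][CH2:6][N:1]=[C:9]2c2ccc(Br)cc2)c1` and what its reaction energy comes to. In `[CH2-:6][N+:1]#[C:9]c1ccc(Br)cc1`, C9 carries a para-bromophenyl group and is the carbon end of a carbon-nitrogen triple bond, whose nitrogen N1 bears a formal positive charge; next to N1 stands the methylene end C6, which has two hydrogens and a formal negative charge. In `[N:7]#[C:8]c1cc(F)cc(F)c1`, C8 is the carbon of the cyano group and carries a phenyl ring with two fluorine atoms, each meta to the cyano group; N7 is the cyano nitrogen and carries no further group. As drawn, from left to right, this step is a 1,3-dipolar cycloaddition of a nitrile ylide to a cyano group. Two bonds form on the product side: C9-C8 joins the ylide carbon that bears the bromophenyl group to the cyano carbon, and C6-N7 joins the methylene end of the ylide to the cyano nitrogen. No bond is gone on the product side. C8-N7, a triple bond in the cyano group, is drawn as a double bond in the product, and the triple bond of the ylide is drawn double as well. The formal charges of the ylide are absent from the product, which is drawn neutral. The product `Fc1cc(F)cc(C2=NCN=C2c2ccc(Br)cc2)c1` is one molecule with a five-membered ring of three carbons and two nitrogens, and two neighbouring carbons of that ring bear the two aryl groups. The class is one in which two molecules become one; geometries, harmonic frequencies and energies are all computed at B3LYP-D3(BJ)/def2-SVP in the gas phase; a reaction energy here is the product side's energy less the reactant side's, taken between the separate, relaxed molecules of the two sides. This step's reaction energy: -61.9 kcal/mol in electronic energy, -57.0 kcal/mol with zero-point energy; the correction is +4.9 kcal/mol. The correction is a change in zero-point energy, the energy that every vibration keeps even at absolute zero: one molecule made from two has more vibrations than the two had together. For the 30,156 computed steps of whatever class in which two molecules become one, the largest with 28 non-hydrogen atoms, the median correction is +4.5 kcal/mol, four in five from +3.4 kcal/mol to +5.6 kcal/mol; where no class is known, the rule by the count of molecules serves: add 4.5 kcal/mol to the electronic reaction energy and keep a margin of 1.1 kcal/mol. That count is mostly of cycloadditions, though, and a whole class of any kind can lie outside its margin. Within the class, over 54 counted steps, the correction has its median at +5.3 kcal/mol; +5.0 kcal/mol to +5.9 kcal/mol holds four of five; this step's own correction lies under that range. For a further step of the class: add 5.3 kcal/mol to its electronic reaction energy to obtain the one with zero-point energy; margin 0.6 kcal/mol, and at least four in five of the counted corrections lie that near the median; it is the correction's spread that the margin measures: how accurate the reaction energy is at this level is another matter. On this step, by the count of molecules alone, -61.9 kcal/mol plus 4.5 kcal/mol gives -57.4 kcal/mol, which lies 0.4 kcal/mol from the computed -57.0 kcal/mol: inside the count's margin of 1.1 kcal/mol. With the class known, -61.9 kcal/mol plus 5.3 kcal/mol comes to -56.6 kcal/mol, which leaves 0.4 kcal/mol to the computed -57.0 kcal/mol, inside the class's margin of 0.6 kcal/mol; here the two rules come equally near; a step beyond the end of the class's range that lies nearer the median can still lie inside the class's margin, which is that range's longer side.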